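Notes to self on this step, starting from the drawings. The partners are `C=CC=O` and `C/C=C\N`, and the product is `C=CC(C)C(N)C=O`. With labels the whole thing is `C=[CH:3][CH:9]=O.C/[CH:2]=[CH:4]\N>>C=[CH:3][CH:2](C)[CH:4](N)[CH:9]=O`. In the aldehyde partner, C3 is the inner carbon of the vinyl group and C9 is the formyl carbon, joined directly to each other. In the amine partner, C2 bears the methyl group and C4 bears the amino group, with a double bond drawn between them. In the product the vinyl group sits on C2 and the formyl group sits on C4.

What has to happen, read off the drawings: C4-C9 forms, C2-C3 forms, C9-C3 breaks, and C4-C2 drops to a single bond. The four reacting atoms C2, C3, C9 and C4 make a ring of four atoms at the transition state.

What would one expect with no numbers at hand? The forecaster reasoned that the nitrogen lone pair pushes density onto C2, so that C2 would be the attacking end. It reasoned that C3 would be the carbon that takes this attack, so C2-C3 should change before C9-C3. The forecaster pictured the formyl carbon moving over toward C4 only afterwards, and it expected the path to show two stages through one transition state. The forecaster thought that the saddle point would come with C2-C3 far along and the cleavage still incomplete, so it should be central. For the height, the forecaster argued that cutting a strong carbon-carbon bond with no catalyst and no surrounding medium should be costly.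

Conventions before any numbers: energies are given in electronic energy at B3LYP-D3(BJ)/def2-SVP in the gas phase, unless something else is named, and a barrier is counted from the complex of the two partners. Also, charges are IAO charges and bond orders are Wiberg bond orders in the IAO basis.

Now along the path from the reactant end. The thing to look at near the start of the stretch is how the two new contacts stand next to the old bond: at 26% of the stretch of the path in which the bonds change the electronic energy at B3LYP-D3(BJ)/def2-SVP in the gas phase is 38.8 kcal/mol above the complex of the two partners, with C4-C9 at 1.97 Å (bond order 0.28), C2-C3 at 2.24 Å (0.10), C9-C3 at 1.52 Å (0.96).

Which of the new bonds goes first? On that the calculation is clear: along the path C4-C9 changes before C2-C3. The same question for the old bond: along the path C4-C9 changes before C9-C3. So the forecaster's guess that the formyl carbon would move over toward C4 only afterwards does not hold. For the remaining pair, the blind forecast that C2-C3 would change before C9-C3 along the path stays open: the calculation does not settle it.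

Next question is where the top sits. The transition state lies at 54% of the stretch of the path in which the bonds change. On its position, the blind forecast that the transition state would be central holds: judged by how far the bond changes have come, the transition state is central.

How high is it? The path tops out with a barrier of 62.4 kcal/mol in electronic energy above the complex of the two partners at B3LYP-D3(BJ)/def2-SVP in the gas phase. Single points on the same geometries yield a barrier of 62.5 kcal/mol in electronic energy above the complex of the two partners at ωB97M-V/def2-TZVP//B3LYP-D3(BJ)/def2-SVP in the gas phase. The blind forecast of 45.0 kcal/mol for the barrier in electronic energy above the complex of the two partners at B3LYP-D3(BJ)/def2-SVP in the gas phase came out 17.4 kcal/mol too low.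

Then the product end. Worth checking here are the four-atom ring's new bonds and what remains between the vinyl and formyl carbons: at 97% of the stretch of the path in which the bonds change the electronic energy at B3LYP-D3(BJ)/def2-SVP in the gas phase is 19.1 kcal/mol above the complex of the two partners, with C4-C9 at 1.52 Å (bond order 0.95), C2-C3 at 1.62 Å (0.95), C9-C3 at 2.17 Å (0.10).

Last item, the shape of the path as a whole: the blind forecast that the path would run in two stages does not hold: along the path the bonds change in one stage.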